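The starting structure is one and the same for both paths: `COC(OC)[C@@:6]1(C)[C:8](=O)[CH:5]=[C:7]1C`. Its ring has four atoms, and one of them is a carbonyl carbon. Read around the ring by its labels: C6 is bonded to C8 and to C7, C8 carries the carbonyl oxygen and is bonded to C5, and C5 is joined to C7 by a double bond. C6 bears a methyl group and a dimethoxymethyl group, C7 bears a methyl group, and C5 bears a hydrogen.

One bond breaks as drawn, C8-C6, and the ring opens there. In the same step, C8-C5 rises to a double bond, C7-C6 rises to a double bond, and C5-C7 drops to a single bond. The open chain ends at C8, which now has double bonds to both C5 and the oxygen.

The fork lies at the new double bond between C6 and C7. Each of these two atoms carries two different substituents, and two alkene geometries can arise from the one ring. The Z-alkene path is drawn as `COC(OC)[C@@:6]1(C)[C:8](=O)[CH:5]=[C:7]1C>>COC(OC)/[C:6](C)=[C:7](/C)[CH:5]=[C:8]=O`, and the E-alkene path as `COC(OC)[C@@:6]1(C)[C:8](=O)[CH:5]=[C:7]1C>>COC(OC)/[C:6](C)=[C:7](\C)[CH:5]=[C:8]=O`. The bonds that change are the same on both, and each path goes by the name of the alkene it gives.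

Three things are open here. How high is the barrier on each path? Does the geometry of the alkene leave a mark on the transition state, at the breaking C8-C6 bond and on its two carbon atoms? And how do the two products stand against the ring they come from?

Before the saddle points can be compared, the terms need fixing. By bond order is meant the Wiberg bond order in the IAO basis, by charge the IAO charge, at B3LYP-D3(BJ)/def2-SVP. Where along each path does the saddle point stand? The transition state is late in both paths.

The next question is the height of these two saddle points, and the energies need their convention. Energies are given in electronic energy at ωB97M-V/def2-TZVP//B3LYP-D3(BJ)/def2-SVP in the gas phase and a barrier is counted from the reactant at its lowest located minimum, unless something else is named. For the opening of the ring, the barrier in electronic energy above the reactant at its lowest located minimum at ωB97M-V/def2-TZVP//B3LYP-D3(BJ)/def2-SVP in the gas phase on the E-alkene path, 32.9 kcal/mol, and that on the Z-alkene path, 32.1 kcal/mol, are about the same. Placing the two paths side by side, the barrier in electronic energy above the reactant at its lowest located minimum at ωB97M-V/def2-TZVP//B3LYP-D3(BJ)/def2-SVP in the gas phase of the Z-alkene path and that of the E-alkene path lie 0.8 kcal/mol apart, which counts as about the same. As a verdict on the fork, the Z-alkene path and the E-alkene path lie too close to name a winner.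

The structures of the two saddle points come next. The place to look is the bond that breaks on both paths, and the two atoms it joins, C8 and C6. The two paths are about the same in the C8-C6 distance, the charge on C8 and the charge on C6, all at the transition state.

The end points of the two paths remain. The two products carry the same groups and the same sequence of bonds, and they stand apart in the geometry at the new alkene. The reaction energy in electronic energy between the reactant and the product, each at its lowest located minimum at ωB97M-V/def2-TZVP//B3LYP-D3(BJ)/def2-SVP in the gas phase on the E-alkene path, 4.9 kcal/mol, and that on the Z-alkene path, 5.6 kcal/mol, are about the same.

One further comparison is open to the reader, with the barriers taken at the level used for the geometries. There, the barrier in electronic energy above the reactant at its lowest located minimum at B3LYP-D3(BJ)/def2-SVP in the gas phase on the E-alkene path, 30.4 kcal/mol, and that on the Z-alkene path, 29.7 kcal/mol, are about the same.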